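`FC(F)[C:8](=[CH2:1])[N-:9][N+:6]#[C:4]c1ccccc1>>FC(F)[C:8]1=[N:9][N:6]=[C:4](c2ccccc2)[CH2:1]1`

`c1ccc([C:4]#[N+:6][N-:9][C:8](C2CCC2)=[CH2:1])cc1>>c1ccc([C:4]2=[N:6][N:9]=[C:8](C3CCC3)[CH2:1]2)cc1`

As drawn, from left to right, either reaction is a 1,5-electrocyclisation of an N-vinyl nitrile imine.

One swap between the two structures: the group on C8 is difluoromethyl in the difluoromethyl member and cyclobutyl in the cyclobutyl member. Everything else is the same, atom for atom. Note to self on what each reactant is: a phenyl ring sits on C4, C4 is triply bonded to N6, N6 carries the formal plus charge, N9 is bonded to N6 and carries the formal minus charge, N9 is bonded to C8, and C8 is double-bonded to the terminal methylene carbon C1. Read as an open chain, that's five atoms: C1, C8, N9, N6, C4.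

Bond bookkeeping, the same for both members: C4-C1 forms and joins the two ends of that chain. It's the one new bond, and as drawn no bond breaks. C8-C1 drops to a single bond, N9-C8 rises to a double bond, and C4-N6 drops to a double bond.

The changed group sits on C8, an atom that takes no new bond, though both of its chain bonds change order. C8 is right next to C1, which does take the new bond. The group is attached through a carbon in both members: one bearing two fluorines and a hydrogen, or one belonging to a four-membered ring.

Each product is a neutral five-membered ring of three carbons and two adjacent nitrogens, with two carbon-nitrogen double bonds and a ring methylene. The phenyl group stands on one of the doubly bonded ring carbons, the changed group on the other.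

The geometries come from the gas phase for both media; electronic energy and the level B3LYP-D3(BJ)/def2-SVP apply to every barrier here; two barriers that lie 1.0 kcal/mol or less apart count as too close to call; either member's barrier starts from the reactant at its lowest located minimum. In the gas phase the barrier is 18.2 kcal/mol for the difluoromethyl member and 17.1 kcal/mol for the cyclobutyl member; the cyclobutyl member's is the lower by 1.1 kcal/mol. For the difluoromethyl member the barrier in a conductor-like polarizable continuum model of toluene is 17.9 kcal/mol, for the cyclobutyl member it is 16.9 kcal/mol: 1.0 kcal/mol apart, and so too close to call. Set against the gas phase, the conductor-like model of toluene moves the difluoromethyl member's barrier by -0.3 kcal/mol and the cyclobutyl member's by -0.2 kcal/mol; taken as the cyclobutyl member's barrier less the difluoromethyl member's, the gap is -1.1 kcal/mol in the gas phase and -1.0 kcal/mol in the conductor-like model of toluene, a move of 0.1 kcal/mol. For the 86 pairs counted in this class, which 59 reactions make up, barriers move by 0.3 kcal/mol in the median, gaps by 0.2 kcal/mol, each taken without its sign; in eight of ten pairs the gap moves by 0.4 kcal/mol at most; where the gap is called in the gas phase, in 41 pairs, the order holds in the conductor-like model of toluene in 32, turns in none and is too close to call in 9; this pair is one of those counted. With a further pair of the class in view, the gap in the conductor-like model of toluene is usually found within 0.4 kcal/mol of the gap in the gas phase; against a gap's 0.2 kcal/mol, a barrier's own median move is 0.3 kcal/mol: more, but not twice as much; how true the continuum model is lies outside these numbers. This pair's own move of the gap, 0.1 kcal/mol, lies within the 0.4 kcal/mol that covers eight cases of ten; the order of the two is called in the gas phase and too close to call in the conductor-like model of toluene.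

How often such an estimate holds was counted on some computed cases of the class; for further cases it may hold less often.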